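Look first at what sits around the reacting atoms in `C1(=CCCC(C)(C)[C@@H]1/C=C/[C@@:1]([CH3:3])(c1ccc(SC)cc1)[O:9][C:6](C)=[O:8])C>>c1cc(SC)ccc1[C:1](/C=C/[C@@H]1C(C)=CCCC1(C)C)=[CH2:3].C[C:6](=[O:9])[OH:8]`. C1 holds four groups and no hydrogen: the acetate oxygen O9, the methyl carbon C3, an aryl ring with a methylthio group para to C1, and an alkene chain that carries a substituted ring. H3 is one of the three hydrogens on C3, next door to C1. O8 is the carbonyl oxygen of the same acetate, with C6 between it and O9.

As drawn, the step is a loss of acetic acid from an acetate.

Comparing the two sides of the drawing, O8-H3 forms, while C1-O9 and C3-H3 break. C6-O8 falls to a single bond, O9-C6 becomes double, and C1-C3 becomes a double bond. So the oxygen that held C1 becomes the carbonyl oxygen of acetic acid, and the former carbonyl oxygen picks up H3.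

That leaves plain questions for the transition state. How far is C1 from O9 there? How far is H3 from C3, and how far from O8?

In the reactant the computation shows a C1-O9 length of 1.45 Å at the path's reactant end and C3-H3 at 1.09 Å at the start of the path. The optimised transition state has lengths of 1.61 Å for O8-H3 and 2.54 Å for C1-O9 and 1.17 Å for C3-H3. In the product acetic acid, the new bond stands as O8-H3 at 0.97 Å at the product end.

A word on how far each bond has changed: Wiberg bond orders were computed with GFN2-xTB. What does each bond carry at the saddle point? The two breaking bonds come out as C1-O9 with a bond order of 0.07 at the transition state and C3-H3 with a bond order of 0.68. The forming bond shows O8-H3 with a bond order of 0.17. Within the acetate unit, the structure has C6-O8 with a bond order of 1.42 and O9-C6 with a bond order of 1.53. The carbon pair of the new alkene has C1-C3 with a bond order of 1.22.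

How high is the climb to this structure, and where do the products lie? For both answers, gas-phase free energy (298 K and 1 atm, Grimme's treatment of low modes) is meant, counted from the minimum on the reactant side. The origin of coordinates and energies is OrbMol v2, a neural network potential. The potential imitates ωB97M-V/def2-TZVPD. A small network taught on like steps at the potential's target DFT level adjusted the electronic energies and left the geometries unchanged. The calculation puts the step at a barrier of 35.2 kcal/mol. For the products it gives a 2.6 kcal/mol reaction energy from start to end of the path, with the products together as one complex. The path was traced from one starting conformer. The correction enters the electronic energy only, and the thermal terms are the potential's own.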